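Student: How close can somebody come to the transition state of this fragmentation from the drawings alone, and where does the calculation land?

Tutor: Let us begin with what the forecaster had before it. It saw the reactant `[H]/[N:2]=[CH:3]/[CH:4](N)[N:5](N)[NH:7]C` and the two products `C/[N:7]=[N:5]/N` and `N/[CH:4]=[CH:3]/[NH2:2]`. It also had the list of the bonds that change, the method and the medium. It saw no energy, no length and no bond order from the calculation.

Read the drawings yourself. H7 sits on N7, which also bears the methyl group. N7 is bonded to N5, N5 to C4, C4 to C3, and C3 carries the imine nitrogen N2. In the products the former H7 stands on N2. The bond N7-H7 breaks, N2-H7 forms, and N5-C4 breaks, which separates the two fragments. The reacting atoms H7, N7, N5, C4, C3 and N2 form a ring of six atoms at the transition state.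

Now the reasoning. The forecaster pictured all the electron pairs moving round this ring in one cycle. It expected the amino group on C4 to steady positive character that might develop at C4 as the link to N5 stretches. It also expected the amino group on N5 to feed into the emerging azo unit, and it reasoned that both effects should bring the barrier down. Against this, the forecaster argued that two sigma bonds would have to give way with only partial compensation at the saddle point. It thought that the hydrogen would travel between two nitrogens alike in basicity, so the barrier should stay high in its view. For the geometry, the forecaster assumed that the heavy-atom cleavage would run somewhat in front of the hydrogen transfer. It expected N5-C4 to be clearly stretched and N7-H7 to be lengthened, with the hydrogen roughly midway between its two nitrogens. From this the forecaster concluded that the transition state would be central.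

Now to the computed structure, starting with the heavy-atom bond. The optimised minimum has N5-C4 at 1.49 Å at the reactant end of the path, and the saddle point has N5-C4 at 2.28 Å at the transition state. The forecast of 1.95 Å for N5-C4 was 0.33 Å too short.

Next the hydrogen. It starts with N7-H7 at 1.02 Å at the reactant end of the path, and the saddle point shows N7-H7 at 1.12 Å at the transition state. On this distance, the forecast of 1.30 Å for N7-H7 was 0.18 Å too long. On the other side of the hydrogen, N2-H7 at the transition state, 1.54 Å, is longer than N7-H7, 1.12 Å. So the hydrogen sits closer to N7 than the forecaster's guess of roughly midway had placed it.

How far has each bond come? A word on definitions is needed: charges are IAO charges and bond orders are Wiberg bond orders in the IAO basis, at B3LYP-D3(BJ)/def2-SVP. By that measure N5-C4 stands at 64% of its change in bond order at the transition state, while N7-H7 stands at 28% of its change in bond order. For the new bond to hydrogen, N2-H7 stands at 27% of its change in bond order. Over the set, the three forming and breaking bonds have made 40% of their change in bond order on average. As for the place of the saddle point on the path, the blind forecast that the transition state would be central does not hold: this is an early transition state.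

What remains is the height of the climb. The convention is this: the level is ωB97M-V/def2-TZVP//B3LYP-D3(BJ)/def2-SVP in the gas phase and the energies are given in electronic energy, unless something else is named; a barrier is counted from the minimum at the reactant end of the path. The calculation finds a 38.2 kcal/mol barrier in electronic energy above the minimum at the reactant end of the path at ωB97M-V/def2-TZVP//B3LYP-D3(BJ)/def2-SVP in the gas phase. The blind forecast of 34.0 kcal/mol for the barrier in electronic energy above the minimum at the reactant end of the path at ωB97M-V/def2-TZVP//B3LYP-D3(BJ)/def2-SVP in the gas phase was 4.2 kcal/mol too low.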